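The methoxymethyl member: `COC/[N:9]=[C:2](\C)[O:7][C:3](C)=O>>COC[N:9]([C:2](C)=[O:7])[C:3](C)=O`. The 4-acetylphenyl member: `CC(=O)c1ccc(/[N:9]=[C:2](\C)[O:7][C:3](C)=O)cc1>>CC(=O)c1ccc([N:9]([C:3](C)=O)[C:2](C)=[O:7])cc1`. Read from left to right, both reactions drawn here are of one class: each is a Mumm rearrangement.

The two starting materials differ in one place, the group on N9: a methoxymethyl group in the methoxymethyl member, a 4-acetylphenyl group in the 4-acetylphenyl member. The rest of the two drawings is identical. This group sits directly on N9, an atom that gains a bond in the reaction. In the methoxymethyl member, N9 is bonded to a methylene carbon, and that carbon carries a methoxy group. In the 4-acetylphenyl member, N9 is bonded straight to a benzene ring, and the ring carbon opposite N9 carries an acetyl group of its own, drawn unchanged on both sides of the arrow.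

Around the reacting atoms, both starting materials are built alike. C2 bears a methyl group, is double-bonded to N9 and single-bonded to O7, and O7 carries an acetyl group through its carbonyl carbon C3. N9 and C3 are joined through C2 and O7. In both reactions, N9-C3 forms and O7-C3 breaks. C2-O7 rises to a double bond, and C2-N9 drops to a single bond. Each product is an imide: N9 carries two acetyl groups, one built from C2 and O7, the other from C3, and it keeps the group that differs between the members.

Which barrier is the lower is said only for gaps over 1.0 kcal/mol; each structure is optimised at B3LYP-D3(BJ)/def2-SVP, and the harmonic frequencies are computed on it at the same level; the two barriers have one kind of zero: the reactant at its lowest located minimum; every barrier below is computed at B3LYP-D3(BJ)/def2-SVP in the gas phase; 298.15 K and 1 atm, ideal gas, are the conditions of the free energies. The methoxymethyl member comes to a barrier of 16.4 kcal/mol in electronic energy, the 4-acetylphenyl member to one of 17.8 kcal/mol; the gap is 1.4 kcal/mol, and the lower barrier is the methoxymethyl member's. In free energy one finds a barrier of 17.1 kcal/mol for the methoxymethyl member and of 18.7 kcal/mol for the 4-acetylphenyl member: the methoxymethyl member has the lower one, by 1.6 kcal/mol. The barriers move by +0.7 kcal/mol for the methoxymethyl member and by +0.9 kcal/mol for the 4-acetylphenyl member between electronic energy and free energy; the 4-acetylphenyl member's barrier less the methoxymethyl member's makes a gap of +1.4 kcal/mol before the change and of +1.6 kcal/mol after, a move of 0.2 kcal/mol. Taking the counted pairs of the class together, 136 pairs of 109 reactions, a barrier's move has a median size of 0.2 kcal/mol, a gap's move one of 0.3 kcal/mol, and eight of ten gaps move by no more than 0.6 kcal/mol; of the 70 pairs whose gap is called in electronic energy, the order is kept in free energy by 66, turned round by none and too close to call for 4; the count holds this pair too. Where a further pair of the class comes in, the gap in electronic energy carries over to free energy as it is, within 0.6 kcal/mol in eight cases of ten; against a gap's 0.3 kcal/mol, a barrier's own median move is 0.2 kcal/mol: no more; these numbers are on the change of the kind of energy alone, not on how true the harmonic treatment is. This pair's own move of the gap, 0.2 kcal/mol, lies within the 0.6 kcal/mol of eight in ten; and the order stands: the lower barrier is the methoxymethyl member's in electronic energy and in free energy.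

How often such an estimate holds was counted on some computed cases of the class; for further cases it may hold less often.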